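In `C/[N:4]=[C:6](\C(F)F)[O:9][C:3](C)=O>>C[N:4]([C:6](C(F)F)=[O:9])[C:3](C)=O`, N4-C3 forms. O9-C3 breaks. The step drawn here, read from left to right, is a Mumm rearrangement.

The reactant is an open chain with no ring in it, and no atom carries a formal charge. Its centre is C6, which has a double bond to N4, a single bond to O9 and a difluoromethyl group, whose carbon bears two fluorine atoms and one hydrogen. N4 has one further substituent, a methyl group, and bears no hydrogen. O9 is the bridge between C6 and C3. C3 is the carbon of an acetyl group: it holds a methyl group and a doubly bonded oxygen, and its third bond goes to O9. N4 and O9 are both bonded to C6, so the two atoms that trade C3 stand one atom apart, with C6 between them.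

Two bonds at C6 change as well. C6-O9 rises to a double bond, and C6-N4 drops to a single bond. The methyl group on N4, the difluoromethyl group on C6 and the methyl group and doubly bonded oxygen on C3 all stay where they are, and no hydrogen changes place.

The product is an imide with the same atoms as the reactant: N4 now bears three carbons, namely its methyl carbon, C3 and C6, and O9 is the carbonyl oxygen on C6.

On geometries from B3LYP-D3(BJ)/def2-SVP throughout: electronic energies in the gas phase, with barriers from the reactant at its lowest located minimum. At M06-2X/def2-TZVP this step's barrier is 24.5 kcal/mol, at ωB97M-V/def2-TZVP 21.6 kcal/mol: a move by -2.9 kcal/mol. The 96 steps of its class computed alike show -2.5 kcal/mol in the median for that change, eight of ten between -2.9 kcal/mol and -2.1 kcal/mol: this step lies at the lower edge of that span. Add the class's median to a barrier at M06-2X/def2-TZVP: in eight of ten or more of these steps the sum lay within 0.4 kcal/mol of the barrier at ωB97M-V/def2-TZVP; on a next step of the class allow for as much. For this step the sum is 22.0 kcal/mol and the barrier at ωB97M-V/def2-TZVP 21.6 kcal/mol: 0.4 kcal/mol apart, within the allowance; taken as it is, the barrier at M06-2X/def2-TZVP misses that at ωB97M-V/def2-TZVP by 2.9 kcal/mol; this step is itself among the 96 steps counted.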